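The bond to make in `C[C:7]([CH3:1])=[CH:3][CH-:4][N+:8]#[C:6]C(F)F>>C[C:7](=[CH2:1])/[CH:3]=[CH:4]\[N:8]=[CH:6]\C(F)F` is C6-H1, and the bond to break is C1-H1.

The step drawn here, read from left to right, is a [1,6] shift of hydrogen from a methyl group, cis to the dipole on the far carbon of the vinyl group, to the nitrile carbon of a C-vinyl nitrile ylide, giving a 2-azatriene.

The reactant is an open chain that carries a pair of formal charges. C4 bears the negative charge and one hydrogen, and N8 bears the positive charge and a triple bond to C6. The other neighbour of C6 is the difluoromethyl group, and C6 has no hydrogen of its own. Along the chain, C4 is joined to C3, and C3 has a double bond to C7. C7 bears two methyl groups, and the carbon of one of them, C1, holds H1.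

The hydrogen H1 leaves C1 and ends on C6. C1-C7 rises to a double bond, and C1 becomes a methylene end. C7-C3 drops to a single bond, and C3-C4 rises to a double bond. N8 has a double bond to C6 in the product, and C6 bears the former H1 beside the difluoromethyl group. The product is drawn with no formal charges.

On geometries from B3LYP-D3(BJ)/def2-SVP throughout: electronic energies in the gas phase, with barriers from the reactant at its lowest located minimum. At B3LYP/def2-SVP this step's barrier is 15.4 kcal/mol, at B3LYP-D3(BJ)/def2-SVP 13.1 kcal/mol: a move by -2.3 kcal/mol. The median move among 166 steps of its class computed alike is -1.9 kcal/mol; eight of ten are found in the span from -3.2 kcal/mol to -0.7 kcal/mol: this step lies inside that span. For a next step computed alike expect the barrier at B3LYP-D3(BJ)/def2-SVP within 1.3 kcal/mol of its barrier at B3LYP/def2-SVP plus the class's median: eight of ten or more of the steps counted came within the allowance. With no median added, this step's two barriers, 15.4 kcal/mol and 13.1 kcal/mol, are 2.3 kcal/mol apart; the sum comes to 13.5 kcal/mol with the median, 0.4 kcal/mol away: within the allowance. This step is one of the 166 steps counted.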